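`O=[C:2]1[CH:7]=[C:8](c2ccccc2)[C@H:5]1C1OCCO1>>O=[C:2]=[CH:7]/[C:8](c1ccccc1)=[CH:5]/C1OCCO1`

`CC(=O)O[C@@H:5]1[C:2](=O)[CH:7]=[C:8]1c1ccccc1>>CC(=O)O/[CH:5]=[C:8](\c1ccccc1)[CH:7]=[C:2]=O`

Taken from left to right as drawn, the one reaction is an electrocyclic ring opening of a cyclobutenone to a vinylketene and so is the other.

Same in both members: a four-membered carbon ring on the left, running C2, C7, C8, C5 and back to C2, with a carbonyl oxygen on C2, a ring double bond between C7 and C8, and a phenyl group on C8. Each side of each reaction holds one molecule. The left-hand side of the 1,3-dioxolan-2-yl member is the cyclobutenone with that group on C5, and the left-hand side of the acetoxy member is the cyclobutenone with an acetoxy group on C5. Each right-hand side is an open chain, the vinylketene, with the atoms in the order oxygen, C2, C7, C8, C5.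

The bond changes are the same for both members. C2-C5 breaks, so the ring is gone. C2-C7 rises to a double bond. C8-C5 rises to a double bond. C7-C8 drops to a single bond.

The one changed group stands on C5, directly on an atom whose bonds change. In the 1,3-dioxolan-2-yl member, C5 is joined to the carbon between the two oxygens of the five-membered ring. In the acetoxy member, C5 is joined to the single-bonded oxygen of the ester unit. On the left-hand side the group is on one end of C2-C5, the bond that breaks. On the right-hand side it is on the chain end, at C5 of the C8-C5 double bond.

Neither the kind of energy nor the medium changes: each number is an electronic reaction energy in the gas phase; a reaction energy is, for both members, the difference between the reactant and the product, each at its lowest located minimum, left-hand side subtracted from right-hand side; reactants and products keep the structures optimised at B3LYP-D3(BJ)/def2-SVP, at whichever level their energy is computed; two reaction energies within 1.0 kcal/mol of each other are too close to call; otherwise the more negative one is named as the lower.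

At B3LYP-D3(BJ)/def2-SVP the reaction energy of the 1,3-dioxolan-2-yl member is 2.3 kcal/mol and that of the acetoxy member 1.0 kcal/mol; the difference comes to 1.3 kcal/mol, and the lower value belongs to the acetoxy member.

The 1,3-dioxolan-2-yl member's reaction energy at B3LYP-D3(BJ)/def2-TZVP amounts to -1.0 kcal/mol, the acetoxy member's to -0.5 kcal/mol: too close to call, the difference being 0.5 kcal/mol.

The acetoxy member's reaction energy less the 1,3-dioxolan-2-yl member's equals the energy of an exchange on paper, in which the acetoxy member's reaction runs forwards and the 1,3-dioxolan-2-yl member's backwards.

Putting B3LYP-D3(BJ)/def2-TZVP in place of B3LYP-D3(BJ)/def2-SVP shifts the 1,3-dioxolan-2-yl member's reaction energy by -3.3 kcal/mol and the acetoxy member's by -1.5 kcal/mol; the difference was -1.3 kcal/mol and becomes +0.5 kcal/mol: a change of 1.8 kcal/mol.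

From 307 reactions of this class 350 pairs were formed and counted: signs aside, the median is 1.9 kcal/mol for a reaction energy's shift and 0.7 kcal/mol for a difference's change, and 1.4 kcal/mol bounds the change in eight pairs out of ten; a lower member is named at B3LYP-D3(BJ)/def2-SVP in 259 pairs; at B3LYP-D3(BJ)/def2-TZVP that member stays lower in 220, gives way in none, and the call is too close in 39; this pair is part of that count.

Looking ahead to the next pair of this class, take the difference at B3LYP-D3(BJ)/def2-TZVP to be its value at B3LYP-D3(BJ)/def2-SVP: within 1.4 kcal/mol of that value eight times out of ten; of the 259 ranked pairs the ranking survives in 220; single reaction energies are shifted at least twice as much, 1.9 kcal/mol against 0.7 kcal/mol in the median; whether either level is right in itself, these counts do not say.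

The rule, applied to this pair, misses by 1.8 kcal/mol, outside the 1.4 kcal/mol allowed; the ranking that can be given at B3LYP-D3(BJ)/def2-SVP, with the acetoxy member lower, is too close to call at B3LYP-D3(BJ)/def2-TZVP.

How often such an estimate holds was counted on some computed cases of the class; for further cases it may hold less often.

With the geometries unchanged, a better level, ωB97M-V/def2-TZVP, gives reaction energies of +2.4 kcal/mol for the 1,3-dioxolan-2-yl member and +3.1 kcal/mol for the acetoxy member. In electronic energy each step is therefore uphill, not downhill.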